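On seeing the structures, the forecaster pictured a group transfer in which one molecule would hand two pieces to a single nitrogen atom of the other. The drawn reaction is `[CH3:4][NH:8][OH:3].C[N:1]=[O:5]>>[NH:8]=[CH2:4].C[N@@H+:1]([O-:5])[OH:3]`. Read off the structures, `[CH3:4][NH:8][OH:3]` gives up a hydrogen from its methyl carbon and its hydroxyl group, and both arrive at the nitrogen of `C[N:1]=[O:5]`. H4-N1 forms and O3-N1 forms, while C4-H4 breaks and N8-O3 breaks. What remains of the first molecule is `C=N`; the second becomes `C[N@@H+:1]([O-:5])[OH:3]`, drawn with a formally positive, four-coordinate N1 and a formally negative O5.

The forecaster mistakenly held that the hydrogen to be removed sits on an unactivated carbon, though that carbon is activated by the adjacent nitrogen, and reasoned from this that the hydrogen's bond to carbon should be strong and not polarised in a helpful direction. It thought that the only push would come from pairing this cleavage with the loss of the nitrogen-oxygen bond and the making of the imine. To the forecaster, the charge-separated product should be poorly stabilised with nothing around it to take up the charges, and the methyl group on N1 was expected to give only weak help. The forecaster concluded that the products should lie high, and that the barrier should exceed the cost of an ordinary hydrogen transfer. The forecaster inferred that the saddle point would look like the products. The carbon-hydrogen bond was expected to be considerably stretched, and the new bond from hydrogen to N1 was expected to be close to complete.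

The geometry comes before any energy. In naming the two molecules, partner A is `C[N:1]=[O:5]`, which bears N1 and O5, and partner B is `[CH3:4][NH:8][OH:3]`, which bears H4, O3, C4 and N8. The transferring hydrogen starts with C4-H4 measuring 1.10 Å at the reactant end of the path. At the optimised saddle point the same bond appears as C4-H4 measuring 1.28 Å at the transition state. On this distance, the forecast of 1.40 Å for C4-H4 is 0.12 Å longer than the calculated value and counts as a hit. The other side of the hydrogen transfer is the contact to the nitroso nitrogen, for which the calculation finds H4-N1 measuring 1.42 Å, against H4-N1 measuring 1.04 Å at the product end of the path. The blind forecast of 1.25 Å for H4-N1 at the transition state is 0.17 Å shorter than the calculated value.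

The hydroxyl transfer can be followed in the same way. The optimised structures have N8-O3 measuring 1.43 Å at the reactant end of the path and N8-O3 measuring 1.99 Å at the transition state. The bond that receives the oxygen is found as O3-N1 measuring 2.01 Å and O3-N1 measuring 1.49 Å at the product end of the path.

Lengths of unlike bonds are awkward to set side by side, and bond orders offer a common scale: by bond order is meant the Wiberg bond order in the IAO basis, by charge the IAO charge, at B3LYP-D3(BJ)/def2-SVP. On that scale, the bond order of H4-N1 at the transition state, 0.34, and that of O3-N1, 0.35, are about the same. For the two bonds being given up, the bond order of C4-H4 at the transition state, 0.52, and that of N8-O3, 0.47, are about the same. Over the whole set, the four forming and breaking bonds have made 46% of their change in bond order on average at the transition state, and along the path the bonds change in one stage. As to where the saddle point lies between the two ends, the blind forecast that the transition state would be late does not hold: the transition state is central.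

The cost of reaching this geometry can be divided between the two molecules, which calls for a convention on energies: what follows is electronic energy at ωB97M-V/def2-TZVP on geometries from B3LYP-D3(BJ)/def2-SVP in the gas phase wherever nothing else is named, with each barrier counted from the separated molecules. In the division, the electronic distortion energy of partner B at B3LYP-D3(BJ)/def2-SVP in the gas phase, 53.9 kcal/mol, is larger than that of partner A, 2.1 kcal/mol. Set against these is an electronic interaction energy of -11.7 kcal/mol between the two distorted partners at the transition state at B3LYP-D3(BJ)/def2-SVP in the gas phase. The two sides of the equation are linked by a reaction energy in electronic energy between the separate, relaxed molecules of the two sides at ωB97M-V/def2-TZVP//B3LYP-D3(BJ)/def2-SVP in the gas phase that comes to 1.6 kcal/mol. At this level, the separated products lie lower than the forecaster expected.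

That leaves the height of the saddle point itself. At the level of the geometry optimisation the result is a barrier of 44.4 kcal/mol in electronic energy above the separated molecules at B3LYP-D3(BJ)/def2-SVP in the gas phase. The single-point energy on the same geometry yields a barrier of 59.0 kcal/mol in electronic energy above the separated molecules at ωB97M-V/def2-TZVP//B3LYP-D3(BJ)/def2-SVP in the gas phase. Here the blind forecast of 45.0 kcal/mol for the barrier in electronic energy above the separated molecules at ωB97M-V/def2-TZVP//B3LYP-D3(BJ)/def2-SVP in the gas phase lies 14.0 kcal/mol under the calculated value.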